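How high is the barrier in `O=[N+]([O-])c1ccc([Se@@:6]([CH2:2][CH3:1])=[O:7])cc1>>[CH2:1]=[CH2:2].O=[N+]([O-])c1ccc([Se:6][OH:7])cc1`, and what does its transition state look like?

On seeing the structures the forecaster pictured a single concerted event: O7 would take H1 from C1 while C2-Se6 would break. As drawn, from left to right, this step is a selenoxide syn elimination.

Let us read the drawing slowly before going on. Se6 carries O7, a para-nitrophenyl ring and the ethyl chain through C2. H1 stands on C1, the outer carbon of that chain. H1-O7 forms, while H1-C1 and C2-Se6 break, C1-C2 rises to a double bond, and Se6-O7 drops to a single bond.

Now follow the forecaster's path toward a barrier. It reasoned that a weak carbon-selenium bond and a basic oxygen on selenium would ease the step. The para-nitrophenyl ring should make the departing selenium fragment a better leaving group and ease the barrier somewhat. It reasoned that the same ring would also make O7 slightly less basic. The plain ethyl group should offer no conjugation to the forming alkene and no extra acidity at H1. For an unactivated ethyl group the forecaster expected one definite enthalpy of activation.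

The geometry came next in that reasoning. The forecaster pictured a fairly synchronous transition state with H1 in transit between C1 and O7. It reasoned that H1-C1 would be clearly stretched and that C2-Se6 would be lengthened but uncleaved. The forecaster concluded that the transition state would be central, since bond breaking would be substantial in both coordinates with neither product bond finished.

Now let us turn to the calculation and take one question at a time. Energies are given in enthalpy at ωB97M-V/def2-TZVP//B3LYP-D3(BJ)/def2-SVP in the gas phase, unless something else is named, and a barrier is counted from the reactant at its lowest located minimum. The two ends of the step are separated by a reaction energy of 2.6 kcal/mol in enthalpy between the separate, relaxed molecules of the two sides at ωB97M-V/def2-TZVP//B3LYP-D3(BJ)/def2-SVP in the gas phase. Getting across costs a barrier of 22.5 kcal/mol in enthalpy above the reactant at its lowest located minimum at ωB97M-V/def2-TZVP//B3LYP-D3(BJ)/def2-SVP in the gas phase. The blind forecast of 21.0 kcal/mol for the barrier in enthalpy above the reactant at its lowest located minimum at ωB97M-V/def2-TZVP//B3LYP-D3(BJ)/def2-SVP in the gas phase lies 1.5 kcal/mol under the calculated value and counts as a hit.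

Next, look at the bond that H1 leaves. The calculation has H1-C1 measuring 1.10 Å at the reactant end of the path and then H1-C1 measuring 1.30 Å at the transition state. The forecast of 1.35 Å for H1-C1 is 0.05 Å longer than the calculated value and counts as a hit.

On the selenium side, the computed path runs from C2-Se6 measuring 2.01 Å at the reactant end of the path to C2-Se6 measuring 2.52 Å at the transition state. The forecast of 2.35 Å for C2-Se6 is 0.17 Å shorter than the calculated value.

The bond that H1 enters has H1-O7 measuring 1.33 Å and then H1-O7 measuring 0.98 Å at the product end of the path. The optimised saddle point also has an angle H1-C1-C2-Se6 of 3° at the transition state.

That leaves the look of the transition state, and for this we need bond orders. The charges are IAO charges and the bond orders are of Wiberg's kind, in the IAO basis, at B3LYP-D3(BJ)/def2-SVP. The two bonds being broken show an H1-C1 bond order of 0.52 at the transition state and a C2-Se6 bond order of 0.43. The bond being made shows an H1-O7 bond order of 0.37, and the link between the two carbons shows a C1-C2 bond order of 1.37.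

Set each of these against its own full change. H1-C1 stands at 47% of its change in bond order, and C2-Se6 stands at 50% of its change in bond order. H1-O7 stands at 44% of its change in bond order. The three forming and breaking bonds have made 47% of their change in bond order on average. Along the path the bonds change in one stage. The blind forecast that the transition state would be central holds: the transition state is central.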